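The azide `N#CC[N:3]=[N+:8]=[N-:6]` carries a cyano group on its methylene carbon, and that methylene is bonded directly to N3, the substituted nitrogen of the chain N3, N8, N6. N6 stands at the free end of this chain, and N8 lies between the other two. The alkyne `c1cc([C:1]#[CH:5])ccn1` has two unlike ends: C1 bears the pyridine ring, joined through the ring position opposite the ring nitrogen, and C5 bears a hydrogen. Two new bonds must close a five-membered ring between these partners, and the ends can meet in two ways. On the substituted carbon at terminal nitrogen path, `N#CC[N:3]=[N+:8]=[N-:6].c1cc([C:1]#[CH:5])ccn1>>N#CC[n:3]1[n:8][n:6][c:1](-c2ccncc2)[cH:5]1`, N3-C5 and N6-C1 form, and the product is `N#CC[n:3]1[cH:5][c:1](-c2ccncc2)[n:6][n:8]1`, with the pyridine ring on the carbon bonded to N6. On the substituted carbon at substituted nitrogen path, `N#CC[N:3]=[N+:8]=[N-:6].c1cc([C:1]#[CH:5])ccn1>>N#CC[n:3]1[n:8][n:6][cH:5][c:1]1-c1ccncc1`, N3-C1 and N6-C5 form, and the product is `N#CC[n:3]1[n:8][n:6][cH:5][c:1]1-c1ccncc1`, with the pyridine ring on the carbon bonded to N3. The two products are isomers that differ in the position of the pyridine ring.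

The forecaster reasoned that the cyano group would drain electron density from N3, which would weaken the azide as a nucleophile at its terminal end and give N3 a more electrophilic role, but it probably had the polarity reversed, since in an azide the substituted nitrogen is the nucleophilic end and the terminal nitrogen the electrophilic one. It reasoned that the pyridine ring would polarise the alkyne so that C5 would carry the larger share of both frontier orbitals. The forecaster judged that N3 on C5 would be the better orbital match. The forecaster argued that the cyanomethyl chain would also press against the pyridine ring in any approach of N3 to C1. The forecaster expected that the substituted carbon at terminal nitrogen path would have the lower barrier, and it also guessed the size of the gap.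

Unless the sentence names something else, read every energy as electronic energy at ωB97M-V/def2-TZVP on geometries from B3LYP-D3(BJ)/def2-SVP in the gas phase and every barrier as measured from the separated molecules. On the order of the two barriers, the blind forecast that the substituted carbon at terminal nitrogen path would have the lower barrier does not hold: the barrier in electronic energy above the separated molecules at ωB97M-V/def2-TZVP//B3LYP-D3(BJ)/def2-SVP in the gas phase on the substituted carbon at terminal nitrogen path, 19.5 kcal/mol, is higher than that on the substituted carbon at substituted nitrogen path, 17.3 kcal/mol. The blind forecast of 2.0 kcal/mol for the gap by which the substituted carbon at terminal nitrogen path would lie below the other, both barriers taken in electronic energy above the separated molecules at ωB97M-V/def2-TZVP//B3LYP-D3(BJ)/def2-SVP in the gas phase, came out 4.2 kcal/mol too large.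

In the calculation, the barrier in electronic energy above the separated molecules at ωB97M-V/def2-TZVP//B3LYP-D3(BJ)/def2-SVP in the gas phase of the substituted carbon at terminal nitrogen path lies 2.2 kcal/mol above that of the substituted carbon at substituted nitrogen path. With that gap, the substituted carbon at substituted nitrogen path is favoured over the substituted carbon at terminal nitrogen path, of the paths computed.

What do the two saddle points look like? Bond orders are Wiberg bond orders in the IAO basis, at B3LYP-D3(BJ)/def2-SVP. One optimised structure has lengths of 2.15 Å for N3-C5 and 2.26 Å for N6-C1 at the transition state of the substituted carbon at terminal nitrogen path. In bond order, N3-C5 has covered 23% of the way to its product bond order, and N6-C1 has covered 20% of the way to its product bond order. For this pair of bonds, N3-C5 and N6-C1 are about equally far along at the transition state of the substituted carbon at terminal nitrogen path. The other optimised structure has lengths of 2.24 Å for N3-C1 and 2.11 Å for N6-C5 at the transition state of the substituted carbon at substituted nitrogen path. Here the bond orders give a second pair of values: N3-C1 has covered 19% of the way to its product bond order, and N6-C5 has covered 25% of the way to its product bond order. Placed on the reaction coordinate, the transition state is early in both paths.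

The two isomeric products complete the comparison of the paths: the reaction energy in electronic energy between the separate, relaxed molecules of the two sides at ωB97M-V/def2-TZVP//B3LYP-D3(BJ)/def2-SVP in the gas phase on the substituted carbon at substituted nitrogen path, -72.9 kcal/mol, is higher than that on the substituted carbon at terminal nitrogen path, -74.5 kcal/mol. The second pair of barriers comes from the geometry method itself: the barrier in electronic energy above the separated molecules at B3LYP-D3(BJ)/def2-SVP in the gas phase on the substituted carbon at terminal nitrogen path, 14.1 kcal/mol, is higher than that on the substituted carbon at substituted nitrogen path, 11.5 kcal/mol.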